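Two molecules, two ways to join them. I write them down: `C[Si](C)(C)[CH:3]=[N+:6]=[N-:5]` and `COC(=O)C[C:7]#[CH:2]`. On the silicon-bearing molecule, C3 carries a hydrogen and the trimethylsilyl group. C3 is bonded to N6, and N6 to N5. The other molecule has a triple bond between C7 and C2. C2 carries a hydrogen. C7 carries the methylene of the ester side chain. The two ends of the chain, C3 and N5, must meet the two ends of the triple bond. There are two pairings, and that is the whole fork.

I take the pairing that puts the substituted carbon C7 on nitrogen: `C[Si](C)(C)[CH:3]=[N+:6]=[N-:5].COC(=O)C[C:7]#[CH:2]>>COC(=O)C[C:7]1=[CH:2][C@H:3]([Si](C)(C)C)[N:6]=[N:5]1`. Here C3-C2 forms and N5-C7 forms. In this product, C2 stands between C3 and C7 in the ring. Now the other pairing, with C7 on carbon: `C[Si](C)(C)[CH:3]=[N+:6]=[N-:5].COC(=O)C[C:7]#[CH:2]>>COC(=O)C[C:7]1=[CH:2][N:5]=[N:6][C@@H:3]1[Si](C)(C)C`. Here C3-C7 forms and N5-C2 forms. In this product, C3 and C7 are neighbours in the ring, and C2 is the ring carbon bonded to N5.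

Both drawings close a five-membered ring from the same five atoms. On both paths C3-N6 drops to a single bond. The triple bond C2-C7 is drawn double in both products. The trimethylsilyl group stays on C3, and the ester side chain stays on C7. The difference lies in which end of the triple bond meets which end of the chain.

Three questions stay open. How far have the new bonds come at each transition state? How high is each barrier above the separated molecules? Which path comes out favoured in the calculation?

I start with the substituted carbon at nitrogen path. Its transition state has the reacting atoms in a ring of five atoms. The optimised structure has 2.21 Å for C3-C2 and 2.30 Å for N5-C7 at the transition state of the substituted carbon at nitrogen path. Next I want the progress along each new bond. For that, bond orders are Wiberg bond orders in the IAO basis, at B3LYP-D3(BJ)/def2-SVP. C3-C2 has covered 30% of the way to its product bond order at the transition state of the substituted carbon at nitrogen path. In the same structure, N5-C7 has covered 22% of the way to its product bond order.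

Now I turn to the substituted carbon at carbon path. Again the reacting atoms form a ring of five atoms at the transition state. Its geometry has 2.27 Å for C3-C7 and 2.24 Å for N5-C2 at the transition state of the substituted carbon at carbon path. C3-C7 has covered 29% of the way to its product bond order. On the same path, N5-C2 has covered 24% of the way to its product bond order.

Where do these saddle points stand along their paths? The transition state is early in both paths.

Now the heights. I fix the convention: energies are given in electronic energy at ωB97M-V/def2-TZVP//B3LYP-D3(BJ)/def2-SVP in the gas phase and a barrier is counted from the separated molecules, unless something else is named. I set the two paths side by side: from the substituted carbon at nitrogen path to the substituted carbon at carbon path the barrier in electronic energy above the separated molecules at ωB97M-V/def2-TZVP//B3LYP-D3(BJ)/def2-SVP in the gas phase goes up by 1.9 kcal/mol, from 15.4 kcal/mol to 17.3 kcal/mol. I commit to the verdict: the substituted carbon at nitrogen path is favoured over the substituted carbon at carbon path, of the paths computed.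

What about the products on the two sides of the fork? The reaction energy in electronic energy between the separate, relaxed molecules of the two sides at ωB97M-V/def2-TZVP//B3LYP-D3(BJ)/def2-SVP in the gas phase on the substituted carbon at nitrogen path, -60.5 kcal/mol, is lower than that on the substituted carbon at carbon path, -59.2 kcal/mol.

Last, how does the gap look at the level of the geometries? The barrier in electronic energy above the separated molecules at B3LYP-D3(BJ)/def2-SVP in the gas phase on the substituted carbon at carbon path, 11.8 kcal/mol, is higher than that on the substituted carbon at nitrogen path, 10.5 kcal/mol.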